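Start at the reactant end of the path, with the two molecules as drawn, and accept only what the drawing carries. The claim to test is this: `C/[N+:3]([O-:2])=[CH:9]/c1ccc(Cl)cc1.C[C:6]#[C:8]CO>>C[N:3]1[O:2][C:6](C)=[C:8](CO)[C@H:9]1c1ccc(Cl)cc1`. As drawn, from left to right, this step is a 1,3-dipolar cycloaddition of a nitrone to an alkyne.

Check the left side atom by atom. In `C/[N+:3]([O-:2])=[CH:9]/c1ccc(Cl)cc1`, N3 bears a methyl group, O2 and a double bond to C9, and the drawing puts a formal plus charge on N3 and a formal minus charge on O2. C9 bears one hydrogen and a benzene ring with chlorine at the para position. In `C[C:6]#[C:8]CO`, a triple bond joins C6 and C8; C6 carries a methyl group and C8 a hydroxymethyl group. At this end, C9 and C8 share no bond, and O2 and C6 share none either.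

Now the right side, equally slowly. In `C[N:3]1[O:2][C:6](C)=[C:8](CO)[C@H:9]1c1ccc(Cl)cc1`, the ring runs N3, O2, C6, C8, C9 and back to N3. The drawn product holds a five-membered ring. Two bonds form, C9-C8 and O2-C6. C9-N3 drops to a single bond. C8-C6, drawn triple on the left, stands double on the right. The two formal charges are gone from the drawing of the product.

A drawing carries no energies and no distances; those have to come from the calculation. Two terms need fixing. By bond order is meant the Wiberg bond order in the IAO basis. Unless something else is named, an energy here is an electronic energy at B3LYP-D3(BJ)/def2-SVP in the gas phase and a barrier is counted from the complex of the two partners.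

At the near end of the stretch in which the bonds change, how far is C9 from C8, and O2 from C6? Once 1% of the stretch of the path in which the bonds change lies behind, the electronic energy at B3LYP-D3(BJ)/def2-SVP in the gas phase has come to 9.3 kcal/mol above the complex of the two partners; C9-C8 measures 2.69 Å (bond order 0.05), O2-C6 measures 2.51 Å (0.06).

Where does the transition state lie? The transition state is reached at 42% of the stretch of the path in which the bonds change. How high does that saddle point stand? The calculation gives a barrier of 18.9 kcal/mol above the complex of the two partners, in electronic energy at B3LYP-D3(BJ)/def2-SVP in the gas phase. Beside it stands a barrier of 20.9 kcal/mol above the complex of the two partners, in electronic energy at ωB97M-V/def2-TZVP//B3LYP-D3(BJ)/def2-SVP in the gas phase. And how far have the bond changes come there? Judged by how far the bond changes have come at the transition state, 32% on average (under 40% early, over 60% late), the transition state is early; the per cent of the stretch says where it lies on the way, which is another measure. The path has a single stage.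

Back to the two new bonds, named by their atoms: C9-C8 and O2-C6. What do they show on the far side of the transition state? Once 77% of the stretch of the path in which the bonds change lies behind, the electronic energy at B3LYP-D3(BJ)/def2-SVP in the gas phase has come to 3.1 kcal/mol below the complex of the two partners; C9-C8 measures 1.78 Å (bond order 0.80), O2-C6 measures 1.67 Å (0.78).

At 77% of that stretch the path is not yet at its end: the energy there lies 33.4 kcal/mol above the minimum at the product end of the path. The step as drawn carries a reaction energy of -36.5 kcal/mol between the minima at the two ends of the path, in electronic energy at B3LYP-D3(BJ)/def2-SVP in the gas phase.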